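`C[S:7][O:8][CH2:3][C:6]#[C:9]c1ccco1`

Trust only the drawing at first: a methyl group on S7, a furan ring on C9, and the methylene carbon C3 between O8 and the alkyne carbon C6. The reaction as drawn is `C[S:7][O:8][CH2:3][C:6]#[C:9]c1ccco1>>C[S@@:7](=[O:8])[C:9](c1ccco1)=[C:6]=[CH2:3]`. As drawn, from left to right, this step is a [2,3]-sigmatropic rearrangement of a propargylic sulfenate to an allenyl sulfoxide. What does the drawing demand? C9-S7 forms and C3-O8 breaks, O8 stays on S7, and C3, C6 and C9 end up as an allene with the furan ring on C9.

The forecaster pictured S7, O8, C3, C6 and C9 in one ring of five atoms and reasoned that the electrons would move as one closed loop. It expected no intermediate and a single stage. The forecaster thought a weak sulfur-oxygen single bond would be traded for a very stable sulfur-oxygen double bond. It expected an early transition state from a step that should run well downhill. The forecaster expected C3-O8 to stretch first and C9-S7 to close behind it. It reasoned that the oxygen lone pairs and the sulfur should polarise the carbon-oxygen bond. The forecaster expected the furan ring on C9 to ease the climb, since that ring should conjugate with the new allene.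

Does any of this stand? Heights need their terms first. Barriers are counted from the minimum at the reactant end of the path; unless something else is named they are given in electronic energy, in the gas phase, at B3LYP-D3(BJ)/def2-SVP. By bond order is meant the Wiberg bond order in the IAO basis, by charge the IAO charge.

How close are S7 and C9 at the first point worth inspecting, and how much of C3-O8 remains? At 2% of the stretch of the path in which the bonds change the electronic energy at B3LYP-D3(BJ)/def2-SVP in the gas phase is 10.6 kcal/mol above the minimum at the reactant end of the path, with C9-S7 at 2.85 Å (bond order 0.04), C3-O8 at 1.47 Å (0.89).

Where does the transition state lie? The transition state lies at 47% of the stretch of the path in which the bonds change. The blind forecast that the transition state would be early does not hold: judged by how far the bond changes have come at the transition state, 51% on average (under 40% early, over 60% late), the transition state is central; the per cent of the stretch says where it lies on the way, which is another measure.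

How high is that pass? The calculation gives a barrier in electronic energy above the minimum at the reactant end of the path at ωB97M-V/def2-TZVP//B3LYP-D3(BJ)/def2-SVP in the gas phase that comes to 21.2 kcal/mol. The path itself shows a barrier in electronic energy above the minimum at the reactant end of the path at B3LYP-D3(BJ)/def2-SVP in the gas phase that comes to 21.2 kcal/mol. The blind forecast of 18.0 kcal/mol for the barrier in electronic energy above the minimum at the reactant end of the path at B3LYP-D3(BJ)/def2-SVP in the gas phase was 3.2 kcal/mol too low.

Do C9-S7 and C3-O8 change one after the other? C9-S7 is half changed at 43% of the stretch of the path in which the bonds change, and C3-O8 is half changed at 49% of that stretch. The blind forecast that C3-O8 would change before C9-S7 along the path has the numbers leaning against it: they put C9-S7 ahead, though not by enough on every measure for a firm call.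

How many stages are there? The forecast that the path would run in one stage holds: the path has a single stage.

And at the far side of the pass, what is left of C3-O8, and how close is S7 to C9? At 98% of the stretch of the path in which the bonds change the electronic energy at B3LYP-D3(BJ)/def2-SVP in the gas phase is 10.5 kcal/mol above the minimum at the reactant end of the path, with C9-S7 at 1.92 Å (bond order 0.71), C3-O8 at 2.82 Å (0.05). The point at 98% of that stretch is not the path's end: its energy stands 3.0 kcal/mol above the minimum at the product end of the path. Last comes a 7.5 kcal/mol reaction energy in electronic energy between the minima at the two ends of the path at B3LYP-D3(BJ)/def2-SVP in the gas phase. Oxidised sulfur needs a larger basis than def2-SVP. B3LYP-D3(BJ)/def2-SVP puts this step's reaction energy too high: on the same geometries ωB97M-V/def2-TZVP gives -1.9 kcal/mol. By experiment this kind of rearrangement runs downhill, even where a calculation makes it uphill: in solution, propargylic sulfenates as a rule turn wholly into the allenyl sulfoxides.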